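`[Pd:6]<-1([Br:4])(<-[C:3]2N(C(C)C)C=CN2C(C)C)([c:2]2c(cccc2)NC(N[C@@H]2CC(C)(C)Oc3c2cc(Br)cc3)=O)<-[CH2:5]=[CH:1]1C#N`

The organic partner is an aryl urea, bonded to Pd6 through ring carbon C2. The urea nitrogen sits on the neighbouring ring carbon and leads through a carbonyl to a second nitrogen on a chroman ring. That chroman carries a gem-dimethyl carbon next to its ring oxygen and a bromine on its benzene ring. Here is the whole step, worth staring at for a minute: `[Pd:6]<-1([Br:4])(<-[C:3]2N(C(C)C)C=CN2C(C)C)([c:2]2c(cccc2)NC(N[C@@H]2CC(C)(C)Oc3c2cc(Br)cc3)=O)<-[CH2:5]=[CH:1]1C#N>>[Pd:6]1(<-[c:2]2([CH2:5][C@@H:1]1C#N)c(cccc2)NC(N[C@@H]1CC(C)(C)Oc2ccc(cc12)Br)=O)([Br:4])<-[C:3]1N(C=CN1C(C)C)C(C)C`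

In the starting complex Pd6 holds a diisopropyl imidazolylidene carbene and bromide. The alkene is held side-on through C1 and C5, with the nitrile on C1 and C5 as the bare methylene end. The step is the shift of an aryl carbon from palladium to a bound alkene. On Pd6, C2 lies opposite Br4 at the start and C1 opposite C3 at the end; rearranged forms were left out. OrbMol v2 (a neural network potential) supplied the structures and energies. The alkene starts near the plane of the other ligands, so no turn from an upright form is in the barrier. As drawn, C2-C5 forms, Pd6-C5 breaks and Pd6-C2 loosens. In the end drawing C5 is bonded to C2 and C1 is bonded to Pd6, with the nitrile still on C1. At the end C2 still fills a site on Pd6, and the drawing gives this looser hold as an arrow.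

The forecaster had the drawing, the kind of step, the method and a note on the starting form, but no number. The forecaster read a neutral metal with a strongly donating carbene and took that donor to sit opposite the alkene, holding it loosely and leaving the start less stable. The forecaster judged that the nitrile made the alkene a good acceptor and polarised it, with unsubstituted C5 as the electrophilic end for the aryl group to attack while Pd6 moved onto C1, and that this pointed to a lower barrier than for a plain alkene. Against this it set back-donation into the acceptor alkene, which steadied the start, and a neutral metal less electrophilic than a cationic one. The ortho urea arm seemed to add some crowding, perhaps with weak contacts that lasted across the step, and the forecaster settled on a moderate barrier made up mainly of the migration itself. It reasoned that trading a metal-aryl bond and an alkene pi bond for a carbon-carbon sigma bond and a metal-alkyl bond was clearly downhill. At the transition state it pictured Pd6, C2 and C5 sharing the shift, slightly early given the activated alkene, with Pd6-C2 stretched only a little.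

Now the calculation, starting with the forming bond. In the first minimum C2-C5 is 2.76 Å, at the saddle point 2.02 Å, in the second minimum 1.53 Å. For C2-C5 at the transition state the guess came to 2.03 Å, 0.01 Å too long. Next comes the bond to the migrating carbon. Pd6-C2 runs from 2.04 Å in the first minimum to 2.10 Å in the transition state. On Pd6-C2 in the transition state the forecaster said 2.11 Å, which is 0.01 Å too long. Then the alkene carbons and the old side-on hold. In the first minimum Pd6-C5 is 2.30 Å, at the saddle point 2.31 Å, in the second minimum 2.69 Å. In the first minimum C1-C5 is 1.36 Å, at the saddle point 1.43 Å, in the second minimum 1.54 Å. At the transition state Pd6-C1 is 2.13 Å, in the second minimum 2.07 Å. The spectators on Pd6 finish the geometry. Pd6-Br4 stands at 2.46 Å at the saddle, against 2.53 Å in the first minimum and 2.42 Å in the second minimum. Pd6-C3 moves from 2.01 Å in the first minimum to 2.03 Å at the saddle and to 2.06 Å in the second minimum.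

OrbMol v2 aims to copy ωB97M-V/def2-TZVPD; a small network taught at that level on similar steps corrected the electronic energies. On to the energies. Energies are gas-phase electronic energy, counted from the starting form. The step has to clear a 9.7 kcal/mol barrier. A single starting conformer stands behind the barrier. On the barrier the forecaster named 14.0 kcal/mol, which is 4.3 kcal/mol too high. The step ends 17.4 kcal/mol below its start, which leaves an activation barrier of 27.1 kcal/mol for the way back. On end minus start the forecaster named -15.0 kcal/mol, which is 2.4 kcal/mol too high.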